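`C[c:6]1c[cH:8][cH:5][cH:12][c:2]1[O:1][CH2:9][CH:3]=[CH2:11]`

Two bonds carry this step: C12-C11 forms and O1-C9 breaks. The starting material is the allyl aryl ether `C[c:6]1c[cH:8][cH:5][cH:12][c:2]1[O:1][CH2:9][CH:3]=[CH2:11]`, in which O1 sits on ring carbon C2 and holds the allyl chain through C9. The chain runs from C9 through C3 to the terminal carbon C11. C12 is the ring carbon next to C2 that still bears a hydrogen; the other neighbour, C6, bears the methyl group. In the product `C[C:6]1=C[CH:8]=[CH:5][C@@H:12]([CH2:11][CH:3]=[CH2:9])[C:2]1=[O:1]` the allyl group hangs on C12 through C11, so the chain has been turned end for end. C2-O1 rises to a double bond and the oxygen is now a ketone oxygen. In the chain, C9-C3 rises to a double bond and C3-C11 drops to a single bond. C12 has become a saturated carbon with four different neighbours, and the ring is drawn as a cyclohexadienone. At the saddle point the reacting atoms form a ring of six atoms, and the calculation finds it as a chair.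

What does it cost to get over this saddle point, and how much does the answer depend on the level that is asked? A convention comes before any energy: the level is B3LYP-D3(BJ)/def2-SVP in the gas phase and the energies are given in electronic energy, unless something else is named; a barrier is counted from the reactant at its lowest located minimum. The geometry's own level gives a 33.8 kcal/mol barrier in electronic energy above the reactant at its lowest located minimum at B3LYP-D3(BJ)/def2-SVP in the gas phase. For the product side the calculation gives a 9.5 kcal/mol reaction energy in electronic energy between the separate, relaxed molecules of the two sides at B3LYP-D3(BJ)/def2-SVP in the gas phase.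

What does the dispersion term contribute to that barrier? Leaving it out, the calculation gives a 37.2 kcal/mol barrier in electronic energy above the reactant at its lowest located minimum at B3LYP/def2-SVP//B3LYP-D3(BJ)/def2-SVP in the gas phase. Put as a difference, at B3LYP-D3(BJ)/def2-SVP, in electronic energy, the D3(BJ) dispersion term lowers the barrier, counted from the reactant at its lowest located minimum, by 3.5 kcal/mol.

Next in line is a single point with another name, for which the calculation gives a 35.2 kcal/mol barrier in electronic energy above the reactant at its lowest located minimum at PBE0-D3(BJ)/def2-TZVP//B3LYP-D3(BJ)/def2-SVP in the gas phase. Against the geometry's own level, going from B3LYP-D3(BJ)/def2-SVP to PBE0-D3(BJ)/def2-TZVP//B3LYP-D3(BJ)/def2-SVP, in electronic energy in the gas phase, raises the barrier, counted from the reactant at its lowest located minimum, by 1.4 kcal/mol. The reaction energy there comes out as an 8.6 kcal/mol reaction energy in electronic energy between the separate, relaxed molecules of the two sides at PBE0-D3(BJ)/def2-TZVP//B3LYP-D3(BJ)/def2-SVP in the gas phase.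

Then comes the level that appears with two basis sets. The calculation gives a 41.6 kcal/mol barrier in electronic energy above the reactant at its lowest located minimum at ωB97X-D/def2-SVP//B3LYP-D3(BJ)/def2-SVP in the gas phase, and then a 39.6 kcal/mol barrier in electronic energy above the reactant at its lowest located minimum at ωB97X-D/def2-TZVP//B3LYP-D3(BJ)/def2-SVP in the gas phase. In terms of shifts, going from B3LYP-D3(BJ)/def2-SVP to ωB97X-D/def2-SVP//B3LYP-D3(BJ)/def2-SVP, in electronic energy in the gas phase, raises the barrier, counted from the reactant at its lowest located minimum, by 7.8 kcal/mol. Likewise, going from B3LYP-D3(BJ)/def2-SVP to ωB97X-D/def2-TZVP//B3LYP-D3(BJ)/def2-SVP, in electronic energy in the gas phase, raises the barrier, counted from the reactant at its lowest located minimum, by 5.9 kcal/mol.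

One level remains, and for it the calculation gives a 41.0 kcal/mol barrier in electronic energy above the reactant at its lowest located minimum at M06-2X/def2-TZVP//B3LYP-D3(BJ)/def2-SVP in the gas phase. Its reaction energy comes out as an 11.4 kcal/mol reaction energy in electronic energy between the separate, relaxed molecules of the two sides at M06-2X/def2-TZVP//B3LYP-D3(BJ)/def2-SVP in the gas phase. Set against the starting level, going from B3LYP-D3(BJ)/def2-SVP to M06-2X/def2-TZVP//B3LYP-D3(BJ)/def2-SVP, in electronic energy in the gas phase, raises the barrier, counted from the reactant at its lowest located minimum, by 7.3 kcal/mol.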